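The forecaster could see two drawn structures, the list of bonds that change and the method to be used. It could see nothing of the energies or of the geometry at the saddle point. To fix the names: partner A is `C[N-:6][N+:1]#[C:9]C(F)(F)F`, which bears N1, N6 and C9, and partner B is `[CH2:5]=[CH:2]CC#N`, which bears C2 and C5. On partner A a trifluoromethyl group sits on C9 and a methyl group on N6, with N1 between the two. On partner B the carbon-carbon double bond joins the methylene end C5 to C2, and C2 carries the cyanomethyl group. The product `C[N:6]1[N:1]=[C:9](C(F)(F)F)[CH2:5][C@H:2]1CC#N` holds a ring of five atoms, made when C9-C5 forms and N6-C2 forms.

The forecaster reasoned that the trifluoromethyl group would pull electron density away from C9 and make that carbon the electrophilic end of partner A. It thought that C5 should be the most open and most nucleophilic carbon of the alkene. On the cyano group, the forecaster judged that its pull on the double bond would be weak, being one carbon away. The forecaster argued that additions of this kind to plain alkenes should be quick by nature, and that the climb out of the complex would therefore be low. The reaction was expected to release a great deal of energy, and the forecaster concluded that a low climb with such a release should put the transition state early, with both new bonds still long. Of the two distances, the carbon-carbon one was expected to be the shorter and the nitrogen-carbon one the longer.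

Now to the computed structure. The saddle point is a ring of five reacting atoms, and its vibrational analysis shows a single imaginary frequency of 286i cm-1. Within that motion, C9-C5 makes up 68% of the stretching of the two forming bonds in the imaginary mode. The carbon-carbon contact comes out as a C9-C5 distance of 2.28 Å at the transition state, against a C9-C5 distance of 1.51 Å at the product end of the path. The blind forecast of 2.18 Å for C9-C5 at the transition state is 0.10 Å shorter than the calculated value and counts as a hit. The optimised geometry has an N6-C2 distance of 2.55 Å, and the finished ring has an N6-C2 distance of 1.47 Å at the product end of the path. On the nitrogen side, the blind forecast of 2.52 Å for N6-C2 at the transition state is 0.03 Å shorter than the calculated value and counts as a hit.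

How far have the bonds come at that point? A word on definitions: the charges are IAO charges and the bond orders are of Wiberg's kind, in the IAO basis, at B3LYP-D3(BJ)/def2-SVP. By that count, C9-C5 has covered 25% of the way to its product bond order at the transition state, and N6-C2 has covered 18% of the way to its product bond order. The old multiple bonds are also worth a look: the calculation finds a bond order of 1.71 for C5-C2 and a bond order of 2.02 for C9-N1. As for where the saddle point sits along the way, the blind forecast that the transition state would be early holds: this is an early transition state.

What does it cost to get there? For everything that comes next, energies are given in electronic energy at ωB97M-V/def2-TZVP//B3LYP-D3(BJ)/def2-SVP in the gas phase, unless something else is named, and a barrier is counted from the complex of the two partners. Bending each molecule into its shape at the saddle point has its price: the electronic distortion energy of partner A at B3LYP-D3(BJ)/def2-SVP in the gas phase, 9.7 kcal/mol, is larger than that of partner B, 4.1 kcal/mol. The end of the path is marked by a reaction energy in electronic energy between the minima at the two ends of the path at ωB97M-V/def2-TZVP//B3LYP-D3(BJ)/def2-SVP in the gas phase that comes to -67.8 kcal/mol. The climb itself comes out as a barrier of 10.8 kcal/mol in electronic energy above the complex of the two partners at ωB97M-V/def2-TZVP//B3LYP-D3(BJ)/def2-SVP in the gas phase. For the height of the climb, the blind forecast of 12.5 kcal/mol for the barrier in electronic energy above the complex of the two partners at ωB97M-V/def2-TZVP//B3LYP-D3(BJ)/def2-SVP in the gas phase lies 1.7 kcal/mol over the calculated value and counts as a hit.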